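`C[C:1](=O)[C:6](=O)O[CH:4]=[C:9](C)C`

Notes to self, reading the drawing by its groups: C1 carries a methyl group and a ketone oxygen, C6 carries a carbonyl oxygen and the ester oxygen, C4 carries that same ester oxygen and one hydrogen, and C9 carries two methyl groups. The reaction as drawn: `C[C:1](=O)[C:6](=O)O[CH:4]=[C:9](C)C>>C[C:1](=O)[C:9](C)(C)[CH:4]1O[C:6]1=O`. This step is classed by the bonds that change in it: two carbon-carbon bonds form, a carbon-carbon bond breaks and a carbon-carbon double bond becomes a single bond; the other members are steps that start from one molecule, taken from a public data set and computed anew, that share this pattern. Of a structure only the changing bonds, and which of them have an atom in common, decide on membership; 10 non-hydrogen atoms is the largest member's size. The reactant is an open chain: an ester of pyruvic acid whose alcohol part is an enol. Its two carbonyl carbons, C1 and C6, are directly bonded, and the ester oxygen links C6 to the alkene carbon C4, which is double-bonded to C9. The acetyl carbon C1 has to part from C6 and attach to C9, while C6 attaches to C4. In bond terms, C6-C1 breaks. C1-C9 forms. C6-C4 forms. C9-C4 drops to a single bond. These changes involve four reacting atoms, C1, C6, C4 and C9, and at the saddle point they form a ring of four atoms. New in the product is a three-membered lactone ring made of two carbons and one oxygen. The former ester oxygen is now the ring oxygen, and C6 is the carbonyl carbon of this lactone, bonded to C4. C4 now bears C6 and C9 as its carbon neighbours. C9 now bears the acetyl group and has no double bond left. In this class one molecule passes through the saddle point; level, geometries and harmonic frequencies: B3LYP-D3(BJ)/def2-SVP, gas phase; both barriers count from the minimum at the reactant end of the path. The zero-point energy is the vibrational energy left at absolute zero; the saddle point's share less the starting point's is added to the electronic barrier. For this step the calculation gives 81.2 kcal/mol in electronic energy and 80.0 kcal/mol with zero-point energy: its correction is -1.2 kcal/mol. Over 257 counted steps of the class: a median correction of -2.0 kcal/mol, -3.1 kcal/mol to -1.3 kcal/mol for four in five; this step's correction lies over that range. For a further step of the class: its electronic barrier less 2.0 kcal/mol, margin 1.1 kcal/mol: enough in at least four of five counted steps. Here: 79.2 kcal/mol with the median correction, 80.0 kcal/mol by the calculation: 0.8 kcal/mol apart, inside the margin; the margin is the longer of that range's two sides from the median, so a step beyond the end nearer the median can still lie inside it.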